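Look at the two molecules you start from. Here is `N#CC[C:1](CC#N)=[C:3]=O`. C1 carries two cyanomethyl arms and is double-bonded to C3, the carbonyl carbon, and C3 carries the oxygen. Here is its partner, `FC(F)(F)[C:2]#[CH:4]`. C2 carries the trifluoromethyl group, C4 carries a hydrogen, and a triple bond joins the two. Both paths begin from this same pair, and both join the two molecules at two places. What differs between them? Only the way round the alkyne meets the carbonyl carbon.

Draw it one way and you have `N#CC[C:1](CC#N)=[C:3]=O.FC(F)(F)[C:2]#[CH:4]>>N#CC[C:1]1(CC#N)[C:3](=O)[CH:4]=[C:2]1C(F)(F)F`. This is the unsubstituted carbon to carbonyl carbon path: C3-C4 and C1-C2 are its new bonds. Draw it the other way and you have `N#CC[C:1](CC#N)=[C:3]=O.FC(F)(F)[C:2]#[CH:4]>>N#CC[C:1]1(CC#N)[C:3](=O)[C:2](C(F)(F)F)=[CH:4]1`. This is the substituted carbon to carbonyl carbon path: C3-C2 and C1-C4 are its new bonds. On either path C1-C3 drops to a single bond, and the triple bond between C2 and C4 ends up as a double bond. Each drawn product holds a four-membered ring.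

That leaves you with some questions. How do the new bonds stand at each transition state? Does one of them run ahead of the other? How high is each barrier, and what separates the two transition states?

One convention before you follow the bonds: bond orders are Wiberg bond orders in the IAO basis, at B3LYP-D3(BJ)/def2-SVP.

Bring C4 in towards C3 and C2 in towards C1. The optimised structure shows lengths of 2.68 Å for C1-C2 and 1.71 Å for C3-C4 at the transition state of the unsubstituted carbon to carbonyl carbon path. How far have these bonds come? C3-C4 has covered 58% of the way to its product bond order, and C1-C2 has covered 20% of the way to its product bond order.

Now turn the alkyne round: bring C2 in towards C3 and C4 in towards C1. Here the computed structure has lengths of 2.75 Å for C1-C4 and 1.70 Å for C3-C2 at the transition state of the substituted carbon to carbonyl carbon path. And the progress? C3-C2 has covered 60% of the way to its product bond order, and C1-C4 has covered 22% of the way to its product bond order.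

You have both geometries, and now you need the energies. The setting, unless another is named: electronic energy, ωB97M-V/def2-TZVP//B3LYP-D3(BJ)/def2-SVP, the gas phase, with a barrier measured from the separated molecules. How high are the two barriers? From the unsubstituted carbon to carbonyl carbon path to the substituted carbon to carbonyl carbon path the barrier in electronic energy above the separated molecules at ωB97M-V/def2-TZVP//B3LYP-D3(BJ)/def2-SVP in the gas phase goes down by 2.9 kcal/mol, from 32.7 kcal/mol to 29.8 kcal/mol. What does that say about the fork? The substituted carbon to carbonyl carbon path is favoured over the unsubstituted carbon to carbonyl carbon path, of the paths computed.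

What sets the two transition states apart? Begin with the two new bonds inside each one. Which has come further? At the transition state of the unsubstituted carbon to carbonyl carbon path, C1-C2 is less advanced than C3-C4, and at the transition state of the substituted carbon to carbonyl carbon path, C1-C4 is less advanced than C3-C2. Where does each transition state stand on its own path? The transition state of the unsubstituted carbon to carbonyl carbon path is early, and the transition state of the substituted carbon to carbonyl carbon path is central.

Do the two products differ in energy, seen from the starting pair? The reaction energy in electronic energy between the separate, relaxed molecules of the two sides at ωB97M-V/def2-TZVP//B3LYP-D3(BJ)/def2-SVP in the gas phase on the unsubstituted carbon to carbonyl carbon path, -48.3 kcal/mol, and that on the substituted carbon to carbonyl carbon path, -47.4 kcal/mol, are about the same.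

Last, you can set the two barriers side by side once more, this time from the geometry calculation: the barrier in electronic energy above the separated molecules at B3LYP-D3(BJ)/def2-SVP in the gas phase on the substituted carbon to carbonyl carbon path, 21.4 kcal/mol, is lower than that on the unsubstituted carbon to carbonyl carbon path, 24.7 kcal/mol.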